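`O=[N+]([O-])c1ccc([S@:8]([CH2:3][CH:2]=[CH2:1])=[O:5])cc1`

C1-O5 is the new bond to be made and C3-S8 the bond to be broken, in the reaction `O=[N+]([O-])c1ccc([S@:8]([CH2:3][CH:2]=[CH2:1])=[O:5])cc1>>O=[N+]([O-])c1ccc([S:8][O:5][CH2:1][CH:2]=[CH2:3])cc1`. The step drawn here, read from left to right, is a [2,3]-sigmatropic rearrangement of an allylic sulfoxide or selenoxide (the Mislow-Evans type).

What is the reactant? It is a sulfoxide. S8 carries three groups: O5 as a doubly bonded oxygen, the allyl chain through C3, and a benzene ring. The benzene ring has six carbons and holds a nitro group opposite the ring carbon that bears the sulfur. S8 is drawn with a defined configuration, so the structure shows one of two mirror-image forms.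

What sits on the allyl chain? C3 is a methylene bonded to S8 and to C2. C2 bears one hydrogen and is doubly bonded to C1, a methylene end. Each of these three carbons carries hydrogen as its sole substituent.

Which bonds change, and how? C1-O5 forms, joining the methylene end of the chain to the oxygen. C3-S8 breaks, and the chain loses its attachment to sulfur at that carbon. C2-C3 rises to a double bond, while C1-C2 drops to a single bond. S8-O5 also drops to a single bond. At the saddle point, the reacting atoms C1, C2, C3, S8 and O5 form a ring of five atoms.

What is new in the product? O5 now links S8 to C1, and the double bond of the chain stands at the C3 end. S8 bears two groups, O5 and the benzene ring, and is drawn with no configuration.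

On geometries from B3LYP-D3(BJ)/def2-SVP throughout: electronic energies in the gas phase, with barriers from the reactant at its lowest located minimum. This step's barrier reads 10.5 kcal/mol at B3LYP-D3(BJ)/def2-SVP and 16.1 kcal/mol at B3LYP-D3(BJ)/def2-TZVP, a move by +5.6 kcal/mol. In its class, 63 steps computed alike, the same change comes to +5.6 kcal/mol in the median and to between +2.4 kcal/mol and +6.9 kcal/mol in eight of ten: this step lies inside that span. In eight of ten or more of these steps the class's median, added to the barrier at B3LYP-D3(BJ)/def2-SVP, gave the barrier at B3LYP-D3(BJ)/def2-TZVP to within 3.2 kcal/mol: on a next step of the class computed alike allow for that much. For this step the sum is 16.1 kcal/mol and the barrier at B3LYP-D3(BJ)/def2-TZVP 16.1 kcal/mol: 0.0 kcal/mol apart, within the allowance; taken as it is, the barrier at B3LYP-D3(BJ)/def2-SVP misses that at B3LYP-D3(BJ)/def2-TZVP by 5.6 kcal/mol; this step is one of the 63 steps counted.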